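Question: for the addition of the tertiary hydroxyl group of `CC(C)([OH:2])CO` across `[N:9]#[N:5]`, how does the computed barrier differ from one level of theory to another when the geometries stay those of a single optimisation?

Answer. The bond O2-H2 breaks, and two new bonds, O2-N9 and N5-H2, form. The labelled equation is `CC(C)(CO)[OH:2].[N:9]#[N:5]>>CC(C)(CO)[O:2]/[N:9]=[N:5]\[H]`. O2 is the oxygen on the carbon that carries two methyl groups and the hydroxymethyl group; the primary hydroxyl group of that side arm is untouched. H2 leaves O2 and ends on N5, while O2 attaches to the other nitrogen, N9. The triple bond N9-N5 drops to a double bond, drawn in the product `[H]/[N:5]=[N:9]\[O:2]C(C)(C)CO` between an oxygen-bearing nitrogen and a hydrogen-bearing nitrogen. The reacting atoms O2, H2, N5 and N9 form a ring of four atoms at the saddle point.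

Two things are open. How high is the barrier at the level that supplied the geometries? What does each of the other levels give as a single point on the same saddle point and minima?

Before any energy, the convention: the level is B3LYP-D3(BJ)/def2-SVP in the gas phase and the energies are given in electronic energy, unless something else is named; a barrier is counted from the separated molecules. For this addition the result is an 83.4 kcal/mol barrier in electronic energy above the separated molecules at B3LYP-D3(BJ)/def2-SVP in the gas phase.

The single points come one after another. The calculation finds an 85.7 kcal/mol barrier in electronic energy above the separated molecules at B3LYP/def2-SVP//B3LYP-D3(BJ)/def2-SVP in the gas phase. Next in line stands a 99.0 kcal/mol barrier in electronic energy above the separated molecules at M06-2X/def2-TZVP//B3LYP-D3(BJ)/def2-SVP in the gas phase. The remaining single point yields a 94.7 kcal/mol barrier in electronic energy above the separated molecules at ωB97M-V/def2-TZVP//B3LYP-D3(BJ)/def2-SVP in the gas phase.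

Now the shifts, in the same order. To begin, set against B3LYP-D3(BJ)/def2-SVP, B3LYP/def2-SVP//B3LYP-D3(BJ)/def2-SVP raises the barrier, counted from the separated molecules, by 2.3 kcal/mol, both in electronic energy in the gas phase. Then, set against B3LYP-D3(BJ)/def2-SVP, M06-2X/def2-TZVP//B3LYP-D3(BJ)/def2-SVP raises the barrier, counted from the separated molecules, by 15.6 kcal/mol, both in electronic energy in the gas phase. Finally, set against B3LYP-D3(BJ)/def2-SVP, ωB97M-V/def2-TZVP//B3LYP-D3(BJ)/def2-SVP raises the barrier, counted from the separated molecules, by 11.3 kcal/mol, both in electronic energy in the gas phase.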